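`[H]/N=[CH:2]/[CH2:9][CH:6]=[O:5]`

Notes to self on a shift of an imine carbon from carbon to oxygen. Read the drawing first. C2 carries one hydrogen and a double bond to the nitrogen, which has its own hydrogen, so C2 is the imine carbon. Its other heavy neighbour is C9, a methylene. C9 is also bonded to C6, the aldehyde carbon, and C6 carries the aldehyde oxygen O5.

The reaction as drawn: `[H]/N=[CH:2]/[CH2:9][CH:6]=[O:5]>>[H]/N=[CH:2]/[O:5][CH:6]=[CH2:9]`.

Comparing the two sides, C2-O5 forms and C9-C2 breaks. C6-O5 drops to a single bond and C9-C6 rises to a double bond. The imine group stays whole on C2, and every hydrogen stays on its atom. On the right, O5 links C2 to C6, and C9 is now a terminal methylene. At the transition state the reacting atoms C2, C9, C6 and O5 form a ring of four atoms.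

Now the reasoning of a forecaster who had only the structures to go on. From the structures one would expect this shift to be electronically unfavourable as a fully concerted event. The forecaster thought the lone pair and pi system of the imine nitrogen could partly stabilise the electron deficiency developing at C2. The forecaster reasoned that this help would make the step feasible but would not make it cheap. The forecaster argued that the strong C9-C2 bond would need substantial stretching before O5 could engage C2. The oxygen should sit further away and should be less nucleophilic in the neutral aldehyde. The forecaster concluded that the breaking of C9-C2 would lead the formation of C2-O5. The forecaster judged that the reaction would be close to thermoneutral, and it concluded that the transition state would be central. The forecaster pictured a single transition state with no intermediate or shoulder, and it expected one stage.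

Time for the calculation, followed from the reactant end to the product end. What follows is electronic energy at B3LYP-D3(BJ)/def2-SVP in the gas phase wherever nothing else is named, with each barrier counted from the minimum at the reactant end of the path. Charges are IAO charges and bond orders are Wiberg bond orders in the IAO basis.

What to look at along the path is C2 and its two partners, C9 and O5. Take the two distances from C2 and their bond orders at this point on the climb. At 49% of the stretch of the path in which the bonds change the electronic energy at B3LYP-D3(BJ)/def2-SVP in the gas phase is 68.6 kcal/mol above the minimum at the reactant end of the path, with C2-O5 at 1.83 Å (bond order 0.41), C9-C2 at 2.04 Å (0.52).

Where does the top of the path lie? The transition state comes at 53% of the stretch of the path in which the bonds change. The blind forecast that the transition state would be central holds: judged by how far the bond changes have come, the transition state is central.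

How high is that top? Climbing to the saddle point takes a barrier of 69.4 kcal/mol in electronic energy above the minimum at the reactant end of the path at B3LYP-D3(BJ)/def2-SVP in the gas phase. Next to it stands a barrier of 71.1 kcal/mol in electronic energy above the minimum at the reactant end of the path at ωB97M-V/def2-TZVP//B3LYP-D3(BJ)/def2-SVP in the gas phase. On the height of the climb, the blind forecast of 42.0 kcal/mol for the barrier in electronic energy above the minimum at the reactant end of the path at B3LYP-D3(BJ)/def2-SVP in the gas phase was 27.4 kcal/mol too low.

Do C9-C2 and C2-O5 change together or one after the other? C9-C2 reaches half of its change at 50% of the stretch of the path in which the bonds change, and C2-O5 reaches half of its change at 55% of that stretch. The blind forecast that C9-C2 would change before C2-O5 along the path stays open: the calculation does not settle it.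

As for the shape of the whole path, the forecast that the path would run in one stage holds: the path runs in one stage.

One more stop, on the far side of the saddle point, with the same two distances to read. At 97% of the stretch of the path in which the bonds change the electronic energy at B3LYP-D3(BJ)/def2-SVP in the gas phase is 27.1 kcal/mol above the minimum at the reactant end of the path, with C2-O5 at 1.44 Å (bond order 0.93), C9-C2 at 2.39 Å (0.04). At 97% of that stretch the path is not yet at its end: the energy there lies 17.0 kcal/mol above the minimum at the product end of the path. The step comes with a reaction energy of 10.1 kcal/mol in electronic energy between the minima at the two ends of the path at B3LYP-D3(BJ)/def2-SVP in the gas phase. At this level the step is more uphill than the forecaster's guess of close to thermoneutral.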